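The drawing on my desk is `C[N-:5][N+:6]#[C:3]C(F)(F)F.[CH2:8]=[CH2:1]>>C[N:5]1[N:6]=[C:3](C(F)(F)F)[CH2:8][CH2:1]1`. The forecaster reasoned that the chain of C3, N6 and N5 would have to bend to reach the ethylene, and that this bending would be the main cost.

As drawn, from left to right, this step is a 1,3-dipolar cycloaddition of a nitrile imine to an alkene.

Partner A is `C[N-:5][N+:6]#[C:3]C(F)(F)F`, which bears C3, N5 and N6, and partner B is `[CH2:8]=[CH2:1]`, which bears C1 and C8. As drawn, C3 carries the trifluoromethyl group and is triply bonded to N6. N6 is joined to N5, and N5 carries the methyl group and the negative formal charge. Ethylene has no substituent at all. Two bonds must form, C3-C8 and N5-C1, and C8-C1 drops to a single bond while C3-N6 drops to a double bond. A ring of five atoms closes in the drawn product.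

The forecaster argued that the trifluoromethyl group would lower the frontier orbitals of partner A and somewhat improve the interaction with the occupied orbital of ethylene. It reasoned that ethylene would still offer a weak match either way. The forecaster inferred a figure for the barrier from these points. The forecaster reasoned that C3 should be the larger, more polarizable and more nucleophilic end of the chain, and that the substituent on it would perturb it most. The forecaster concluded that C3-C8 should be more developed than N5-C1. It guessed a length for each bond, with C3-C8 the shorter of the two. The forecaster concluded that the bending needed by partner A would make the transition state central.

Now for what the calculation says, one item at a time. The path has a single stage.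

Start with the new carbon-carbon contact, where the optimised structure has a C3-C8 distance of 2.34 Å at the transition state; the forecast of 2.20 Å for C3-C8 is 0.14 Å shorter than the calculated value and counts as a hit. This bond finishes at a C3-C8 distance of 1.51 Å at the product end of the path.

Then the nitrogen end, where the geometry has an N5-C1 distance of 2.51 Å at the transition state; the forecast of 2.42 Å for N5-C1 is 0.09 Å shorter than the calculated value and counts as a hit. The path leaves this bond at an N5-C1 distance of 1.47 Å at the product end of the path.

How far have the bonds come? The bond orders are of Wiberg's kind, in the IAO basis and the charges are IAO charges, at B3LYP-D3(BJ)/def2-SVP. The bond order of C3-C8 at the transition state, 0.23, and that of N5-C1, 0.18, are about the same. C3-C8 has made 23% of its change in bond order at the transition state, and N5-C1 has made 18% of its change in bond order. The two forming bonds have made 21% of their change in bond order on average. The bonds already present in the partners stand at C3-N6 with a bond order of 2.00, C8-C1 with a bond order of 1.76 and N5-N6 with a bond order of 1.54. Concerning position along the path, the blind forecast that the transition state would be central does not hold: the transition state is early.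

Next, charge passing between the two molecules. The calculation shows a net charge of -0.01 e on partner A at the transition state and a net charge of 0.01 e on partner B at the transition state.

Now the energy. Energies are given in electronic energy at ωB97M-V/def2-TZVP//B3LYP-D3(BJ)/def2-SVP in the gas phase, unless something else is named, and a barrier is counted from the separated molecules. What each molecule pays to take up its shape comes first: the electronic distortion energy of partner A at B3LYP-D3(BJ)/def2-SVP in the gas phase, 9.5 kcal/mol, is larger than that of partner B, 1.8 kcal/mol. Against that cost stands an electronic interaction energy of -9.8 kcal/mol between the two distorted partners at the transition state at B3LYP-D3(BJ)/def2-SVP in the gas phase. Turning to the frontier orbitals, the gap from the HOMO of partner A to the LUMO of partner B at B3LYP-D3(BJ)/def2-SVP, 7.2 eV, is larger than the gap from the HOMO of partner B to the LUMO of partner A at B3LYP-D3(BJ)/def2-SVP, 6.1 eV.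

Over the whole step the calculation has a -75.5 kcal/mol reaction energy in electronic energy between the separate, relaxed molecules of the two sides at ωB97M-V/def2-TZVP//B3LYP-D3(BJ)/def2-SVP in the gas phase.

The climb comes out as a 3.4 kcal/mol barrier in electronic energy above the separated molecules at PBE0-D3(BJ)/def2-TZVP//B3LYP-D3(BJ)/def2-SVP in the gas phase. A second treatment of the same climb gives a 6.0 kcal/mol barrier in electronic energy above the separated molecules at ωB97M-V/def2-TZVP//B3LYP-D3(BJ)/def2-SVP in the gas phase. The blind forecast of 12.0 kcal/mol for the barrier in electronic energy above the separated molecules at ωB97M-V/def2-TZVP//B3LYP-D3(BJ)/def2-SVP in the gas phase lies 6.0 kcal/mol over the calculated value.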